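In the diazo compound `C[CH:5]=[N+:2]=[N-:3]`, carbon C5 carries one methyl group and one hydrogen and is doubly bonded to N2, which bears a formal positive charge. The terminal nitrogen N3 bears a formal negative charge and has no substituent. In the cyclic anhydride `C[C:7]1=[C:4](C)C(=O)OC1=O`, the double bond between C7 and C4 lies inside a five-membered ring made up of C7, C4, two carbonyl carbons and the ring oxygen. Each of C7 and C4 carries one methyl group and is bonded to one carbonyl carbon, and neither has a hydrogen.

The labels pair C5 with C7 and N3 with C4. Two bonds form, C5-C7 and N3-C4. C5-N2 drops to a single bond, and C7-C4 drops to a single bond as well. The drawn structures show a double bond between N2 and N3 on both sides. The new ring holds five atoms, C5, N2, N3, C4 and C7, and it is fused to the anhydride ring through C4 and C7. The three methyl-bearing carbons C5, C7 and C4 stand in an unbroken row along this ring.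

Both paths form and change these same bonds, so the fork lies in the name of the product and not in its connectivity. Path 1 leads to `C[C@H:5]1[N:2]=[N:3][C@:4]2(C)C(=O)OC(=O)[C@:7]12C`, and path 2 leads to `C[C@@H:5]1[N:2]=[N:3][C@:4]2(C)C(=O)OC(=O)[C@:7]12C`. C4 and C7 are drawn with the same configuration in both structures, and the drawn configuration at C5 is the opposite one.

From the structures one would expect the deciding contact to lie at the forming C5-C7 bond. The forecaster reasoned that path 1 would hold the methyl groups on C5 and C7 eclipsed across that incipient bond. The forecaster argued that two methyl groups at such a distance would already repel one another. In path 2 the methyl group on C5 would lie over the anhydride ring above a flat carbonyl group. The forecaster thought that a planar carbonyl group would be thinner than a methyl group. The diazo terminus might also gain a mild favourable overlap with the anhydride pi system. The N3-C4 end should add no difference between the paths because it would be remote from the substituent on C5. The forecaster judged that the methyl contact in path 1 would matter more than any contact of the methyl group with the anhydride in path 2. The forecaster expected that path 2 would have the lower barrier. The forecaster guessed a definite value for the gap between the two barriers.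

Energies are given in electronic energy at ωB97M-V/def2-TZVP//B3LYP-D3(BJ)/def2-SVP in the gas phase, unless something else is named, and a barrier is counted from the separated molecules. On the order of the two barriers, the blind forecast that path 2 would have the lower barrier holds: the barrier in electronic energy above the separated molecules at ωB97M-V/def2-TZVP//B3LYP-D3(BJ)/def2-SVP in the gas phase on path 1, 10.4 kcal/mol, is higher than that on path 2, 9.1 kcal/mol. The blind forecast of 1.5 kcal/mol for the gap by which path 2 would lie below the other, both barriers taken in electronic energy above the separated molecules at ωB97M-V/def2-TZVP//B3LYP-D3(BJ)/def2-SVP in the gas phase, came out 0.2 kcal/mol too large, which counts as a hit.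

Between the two transition states, the barrier in electronic energy above the separated molecules at ωB97M-V/def2-TZVP//B3LYP-D3(BJ)/def2-SVP in the gas phase of path 1 lies 1.3 kcal/mol above that of path 2. On these barriers, path 2 is favoured over path 1, of the paths computed.

The next question concerns the transition states themselves, each with its ring of five reacting atoms. By bond order is meant the Wiberg bond order in the IAO basis, by charge the IAO charge, at B3LYP-D3(BJ)/def2-SVP. On the position along the reaction coordinate, the transition state is early in both paths. Where the two optimised structures are set side by side, the two paths are about the same in the C5-C7 distance, the N3-C4 distance, the charge on C5, the charge on N3, the charge on C7 and the charge on C4, all at the transition state.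

The products differ in the configuration at C5 alone. For the two sides of each reaction, the reaction energy in electronic energy between the separate, relaxed molecules of the two sides at ωB97M-V/def2-TZVP//B3LYP-D3(BJ)/def2-SVP in the gas phase on path 2, -32.6 kcal/mol, and that on path 1, -32.7 kcal/mol, are about the same. Last comes the pair of barriers from the method of the geometry optimisation itself, where the barrier in electronic energy above the separated molecules at B3LYP-D3(BJ)/def2-SVP in the gas phase on path 1, 6.8 kcal/mol, is higher than that on path 2, 5.3 kcal/mol.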